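Bonds to make and break in `COc1ccc([C:8]#[C:4][CH2:3][O:7][S@:2](C)=O)cc1>>COc1ccc([C:8](=[C:4]=[CH2:3])[S:2](C)(=O)=[O:7])cc1`: C8-S2 is the one to make, C3-O7 the one to break. The step drawn here, read from left to right, is a [2,3] rearrangement of a propargyl sulfinate to an allenyl sulfone.

Reactant, going along the chain. C8 is an alkyne carbon carrying the para-methoxyphenyl ring, and it is triply bonded to C4. C4 is the other alkyne carbon and carries C3, a methylene carbon with two hydrogens. C3 holds O7, the singly bonded oxygen of the sulfinate, which links this carbon chain to S2. Besides O7, S2 carries a methyl group and a doubly bonded oxygen, and the drawing fixes its configuration: S2 is a stereocentre in the reactant.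

The reacting atoms are C8, C4, C3, O7 and S2, with C8 and S2 the two ends of that chain. At the saddle point they form a ring of five atoms.

In the product, C8 bears the aryl ring and S2, and C8-C4 is a double bond where the reactant has a triple one. C4-C3 rises to a double bond, which makes C8, C4 and C3 an allene with a methylene end at C3. O7 is now bound to sulfur alone, and O7-S2 rises to a double bond. S2 is a sulfone sulfur with two doubly bonded oxygens, the methyl group and C8, and it is a stereocentre no more.

On geometries from B3LYP-D3(BJ)/def2-SVP throughout: electronic energies in the gas phase, with barriers from the reactant at its lowest located minimum. From B3LYP-D3(BJ)/def2-SVP to ωB97M-V/def2-TZVP this step's barrier goes from 34.4 kcal/mol to 34.9 kcal/mol: by +0.5 kcal/mol. Among the 85 steps of its class computed alike the median move is -4.6 kcal/mol; between -6.4 kcal/mol and +0.5 kcal/mol lie eight of ten: this step lies at the upper edge of that span. The class's median move, -4.6 kcal/mol, is smaller than the allowance, so it is the allowance that counts; for a next step computed alike, put the ωB97M-V/def2-TZVP barrier at the B3LYP-D3(BJ)/def2-SVP barrier plus the class's median, allowance 5.1 kcal/mol: in the class itself that held for eight of ten or more of the steps. On this step itself the barrier at B3LYP-D3(BJ)/def2-SVP lies 0.5 kcal/mol from the one at ωB97M-V/def2-TZVP; the median added brings it to 29.8 kcal/mol, 5.1 kcal/mol away: within the allowance; on this step the median added makes the miss larger, not smaller. This step is one of the 85 steps counted.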